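`C1COC(/[CH:2]=[S+:4]/[O-:9])O1.CC(C)(C)[C:1]#[CH:8]`

Take the ring of five reacting atoms at the saddle point, C2, S4, O9, C8 and C1, and hold it against the reaction as drawn: `C1COC(/[CH:2]=[S+:4]/[O-:9])O1.CC(C)(C)[C:1]#[CH:8]>>CC(C)(C)[C:1]1=[CH:8][O:9][S:4][C@@H:2]1C1OCCO1`. The step drawn here, read from left to right, is a 1,3-dipolar cycloaddition of a sulfine (a thiocarbonyl oxide) to an alkyne.

What do you have on the left? The sulfine `[O-:9]/[S+:4]=[CH:2]/C1OCCO1` offers you a chain of three atoms, C2, S4 and O9. C2 is double-bonded to S4 and carries one hydrogen and a carbon of a dioxolane ring. That ring carbon holds two ring oxygens, and none of the dioxolane's bonds stands among those that change. S4 bears a formal positive charge and O9 a formal negative charge, and O9 is bonded to S4 alone.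

And the partner? It is the alkyne `[CH:8]#[C:1]C(C)(C)C`, whose triple bond joins C1 and C8. C1 carries a tert-butyl group and C8 carries one hydrogen, so you can tell the two ends of the alkyne apart.

Which end meets which? Read the labels. C2 joins C1, the carbon with the tert-butyl group, and O9 joins C8, the carbon with the hydrogen. Two bonds form, C2-C1 and O9-C8.

What happens to the bonds already there? C2-S4 drops to a single bond. C1-C8, a triple bond in the alkyne, is a double bond in the product. S4 and O9 are joined on both sides of the arrow, as drawn.

What is new in the product `CC(C)(C)[C:1]1=[CH:8][O:9][S:4][C@@H:2]1C1OCCO1`? You now have a ring running C1, C8, O9, S4, C2, and neither S4 nor O9 bears a formal charge. C2 is a stereocentre, with its hydrogen, its dioxolane carbon, S4 and C1 around it. C1 bears the tert-butyl group, and C8 its hydrogen.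

In this class two molecules meet at the saddle point; level, geometries and harmonic frequencies: B3LYP-D3(BJ)/def2-SVP; ideal gases, 298.15 K, 1 atm each; barriers count from the separated molecules. A Gibbs free energy of activation adds to the electronic barrier the changes in zero-point energy, thermal enthalpy and, times minus the temperature, entropy. This reaction's barrier: 13.5 kcal/mol in electronic energy, 27.4 kcal/mol in free energy; the correction is +13.9 kcal/mol. By itself the entropy term is +13.3 kcal/mol: two molecules that moved freely are one unit at the saddle point, and that motion is now vibration. In the 615 reactions counted for this class the median correction is +13.8 kcal/mol, four in five from +12.6 kcal/mol to +15.3 kcal/mol; here it lies inside that range. What to try on a further reaction of the class: add 13.8 kcal/mol, allow a margin of 1.5 kcal/mol; at least four cases in five stayed inside that. For this reaction the sum is 27.3 kcal/mol, the computed barrier 27.4 kcal/mol: a gap of 0.1 kcal/mol, inside the margin.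

How often such an estimate holds was counted on some computed cases of the class; for further cases it may hold less often.

A basis as small as def2-SVP describes oxidised sulfur poorly. B3LYP-D3(BJ)/def2-SVP puts this step's electronic barrier too low: on the same geometries ωB97M-V/def2-TZVP gives 25.1 kcal/mol.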